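Given `C[N-:5][N+:9]#[C:7]C(F)(F)F.CS[C:3]#[CH:8]>>CS[c:3]1[c:7](C(F)(F)F)[n:9][n:5](C)[cH:8]1`, with C7-C3 and N5-C8 to be made and no bond to be broken outright, what does each molecule bring to the step, and how far, and which way, is its barrier corrected?

As drawn, from left to right, this step is a 1,3-dipolar cycloaddition of a nitrile imine to an alkyne.

The nitrile imine is `C[N-:5][N+:9]#[C:7]C(F)(F)F`. Its three reacting atoms are bonded in the sequence N5, N9, C7. N5 carries a methyl group and the formal negative charge. N9 carries the formal positive charge and has no substituent; it is joined to N5 by a single bond and to C7 by a triple bond. C7 carries the trifluoromethyl group.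

The alkyne is `CS[C:3]#[CH:8]`, a terminal alkyne with a methylthio group. C3 bears the sulfur of that group, C8 bears one hydrogen, and the two carbons are joined by a triple bond.

C7-C3 forms between the carbon end of the nitrile imine and the sulfur-bearing carbon of the alkyne. N5-C8 forms between the nitrogen end of the nitrile imine and the hydrogen-bearing carbon of the alkyne. These are the two new bonds. Written with localised bonds, the product has lost both triple bonds: C7-N9 drops to a double bond, and C3-C8 drops to a double bond. N9-N5 is drawn as a single bond in both structures.

The product, `CS[c:3]1[c:7](C(F)(F)F)[n:9][n:5](C)[cH:8]1`, has a new five-membered ring of C3, C7, N9, N5 and C8, and it carries no formal charges. In it C3 bears the methylthio group, C7 the trifluoromethyl group, N5 the methyl group and C8 its hydrogen.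

Both barriers count from the separated molecules, at B3LYP-D3(BJ)/def2-SVP in the gas phase, with geometries and harmonic frequencies of that level; in this class two molecules meet at the saddle point.

The energy that vibrations keep at absolute zero, the zero-point energy, differs between starting point and saddle point: that difference is added.

In electronic energy 3.1 kcal/mol, with zero-point energy 3.7 kcal/mol: this reaction's correction comes to +0.6 kcal/mol.

Four in five of 108 counted reactions of the class show a correction from +0.5 kcal/mol to +1.1 kcal/mol, median +0.8 kcal/mol.

Adding 0.8 kcal/mol to the electronic barrier of each of these reactions gave the one with zero-point energy to within 0.3 kcal/mol in at least four cases in five: the margin to keep.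

For this reaction the sum is 3.9 kcal/mol, the computed barrier 3.7 kcal/mol: a gap of 0.2 kcal/mol, inside the margin.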